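`CC(C)[C:3]#[N+:5][O-:7].CO[C:4]#[CH:1]>>CO[c:4]1[c:3](C(C)C)[n:5][o:7][cH:1]1`

`CC(C)[C:3]#[N+:5][O-:7].FC(F)(F)[C:4]#[CH:1]>>CC(C)[c:3]1[n:5][o:7][cH:1][c:4]1C(F)(F)F`

As drawn, from left to right, either reaction is a 1,3-dipolar cycloaddition of a nitrile oxide to an alkyne.

One change between the two: the group on C4 of the alkyne. The methoxy member has a methoxy group there, joined to C4 through its oxygen; the trifluoromethyl member has a trifluoromethyl group, joined to C4 through its carbon. The rest of the drawing is the same in both.

The nitrile oxide is common to both members: a chain of C3, N5 and O7, with C3 triple-bonded to a positively charged N5, N5 single-bonded to a negatively charged O7, and an isopropyl group on C3. In the alkyne, C4 is triple-bonded to C1, and C1 carries one hydrogen.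

Two bonds form in each member: C3-C4 and O7-C1. No bond breaks as drawn. C3-N5 and C4-C1, triple in the reactants, are drawn as ring bonds in the products. The changed group sits directly on C4, an atom that gains a new bond.

Each product is an isoxazole, a five-membered ring. Round the ring run O7, N5, C3, C4 and C1, with C1 bonded back to O7. The isopropyl group stands on C3, the changed group on C4, the hydrogen on C1.

Both levels use one set of geometries, optimised at B3LYP-D3(BJ)/def2-SVP; a gap is called only where it is larger than 1.0 kcal/mol; the two barriers have the same kind of zero: the separated molecules; every barrier below is an electronic energy in the gas phase.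

At B3LYP/def2-SVP one finds a barrier of 15.6 kcal/mol for the methoxy member and of 10.9 kcal/mol for the trifluoromethyl member; the trifluoromethyl member's is the lower by 4.7 kcal/mol.

For the methoxy member the barrier at B3LYP-D3(BJ)/def2-SVP is 9.8 kcal/mol, for the trifluoromethyl member it is 4.7 kcal/mol: the two lie 5.1 kcal/mol apart, and the trifluoromethyl member has the lower barrier.

The change from B3LYP/def2-SVP to B3LYP-D3(BJ)/def2-SVP moves the methoxy member's barrier by -5.8 kcal/mol and the trifluoromethyl member's by -6.2 kcal/mol; the trifluoromethyl member's barrier less the methoxy member's makes a gap of -4.7 kcal/mol before the change and of -5.1 kcal/mol after, a move of 0.4 kcal/mol.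

With 182 pairs of 139 reactions of this class counted, a barrier's move has a median size of 6.2 kcal/mol, a gap's move one of 0.5 kcal/mol, and eight of ten gaps move by no more than 1.0 kcal/mol; of the 102 pairs whose gap is called at B3LYP/def2-SVP, the order at B3LYP-D3(BJ)/def2-SVP is the same in 87, the reverse in none and too close to call in 15; this pair is one of those counted.

When a further pair of the class is taken up, the estimate of the gap at B3LYP-D3(BJ)/def2-SVP is the gap at B3LYP/def2-SVP, to within 1.0 kcal/mol in eight cases of ten; a single barrier is another matter: its median move, 6.2 kcal/mol, is at least twice the gap's, 0.5 kcal/mol; the 1.0 kcal/mol comes from the spread of the gaps' moves and says nothing of the error of either level.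

Here the gap moves by 0.4 kcal/mol, which is within the allowance of 1.0 kcal/mol; the order of the two holds, with the trifluoromethyl member the lower at B3LYP/def2-SVP as at B3LYP-D3(BJ)/def2-SVP.

How often such an estimate holds was counted on some computed cases of the class; for further cases it may hold less often.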